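`[CH:10]#[N+:7][NH-:8].C=CCN1C(=O)[CH:3]=[CH:6]C1=O`
`[CH:10]#[N+:7][NH-:8].O=C1C=CC(=O)N1C[CH:9]=[CH2:2]`

Before any energy is believed, the drawing has to be read. `[CH:10]#[N+:7][NH-:8]` is a chain of three heavy atoms: C10 carries one hydrogen and is triply bonded to N7, N7 bears the formal positive charge, and N8 bears the formal negative charge and one hydrogen. Its partner `C=CCN1C(=O)C=CC1=O` offers two carbon-carbon double bonds. One of them, C3-C6, lies inside a five-membered ring, and each of its carbons carries one hydrogen and is bonded to a carbonyl carbon of that ring. The two carbonyl groups both sit on the ring nitrogen. The other, C2-C9, stands at the end of an allyl chain: C2 is a terminal carbon with two hydrogens, and C9 has one hydrogen and is bonded to a methylene group on the ring nitrogen.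

Which double bond reacts, and which way round? Three paths are on the table, and on each of them two bonds form and a new five-membered ring closes. Path 3 makes C10-C3 and N8-C6 on the ring double bond and gives `C=CCN1C(=O)[C@H:3]2[CH:10]=[N:7][NH:8][C@H:6]2C1=O`. Path 1 makes C10-C2 and N8-C9 on the allyl double bond and gives `O=C1C=CC(=O)N1C[C@@H:9]1[CH2:2][CH:10]=[N:7][NH:8]1`. Path 2 uses that allyl double bond the other way round, making C10-C9 and N8-C2, and gives `O=C1C=CC(=O)N1C[C@@H:9]1[CH:10]=[N:7][NH:8][CH2:2]1`. On every path the attacked double bond drops to a single bond, and C10-N7 drops to a double bond.

What should one look for from these structures alone? The forecaster reasoned that the two carbonyl groups would pull on C3-C6 and leave its accepting orbital low. It argued that charge transfer from the dipole into that orbital should then be easy. The forecaster expected that path 3 would have the lowest barrier of the three. Paths 1 and 2 would meet an allyl double bond with no activating group, and both were expected to sit above path 3. The forecaster judged that C10 and C2 would carry the larger reacting orbital coefficients on their partners. It reasoned that joining C10 to C2 on path 1 would give the better orbital match. It expected that path 2 would be mismatched and would come last.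

Now the barriers themselves. Unless something else is named, an energy here is an electronic energy at ωB97M-V/def2-TZVP on geometries from B3LYP-D3(BJ)/def2-SVP in the gas phase, and a barrier is counted from the separated molecules. The blind forecast that the barriers would rise in the order path 3, path 1 and path 2 holds: in rising order of the barrier in electronic energy above the separated molecules at ωB97M-V/def2-TZVP//B3LYP-D3(BJ)/def2-SVP in the gas phase: path 3, -0.3 kcal/mol; path 1, 4.6 kcal/mol; path 2, 6.6 kcal/mol.

A list of barriers leaves open what the atoms are doing at each transition state. By bond order is meant the Wiberg bond order in the IAO basis, by charge the IAO charge, at B3LYP-D3(BJ)/def2-SVP. Where on the way do these transition states stand? The transition state is early in all three paths. How far have the new bonds come on path 3? C10-C3 has made 24% of its change in bond order at the transition state of path 3, and N8-C6 has made 21% of its change in bond order. At the transition state of path 3, C10-C3 and N8-C6 are about equally far along. And on path 1? C10-C2 has made 28% of its change in bond order at the transition state of path 1, and N8-C9 has made 24% of its change in bond order. And on path 2? C10-C9 has made 26% of its change in bond order at the transition state of path 2, and N8-C2 has made 25% of its change in bond order. At the transition state of path 2, C10-C9 and N8-C2 are about equally far along.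

How wide are the gaps between the paths? Path 3 is favoured over path 1, of the paths computed, and the barrier in electronic energy above the separated molecules at ωB97M-V/def2-TZVP//B3LYP-D3(BJ)/def2-SVP in the gas phase of path 1 lies 4.9 kcal/mol above that of path 3. Across the series, the barrier in electronic energy above the separated molecules at ωB97M-V/def2-TZVP//B3LYP-D3(BJ)/def2-SVP in the gas phase of path 3 lies 6.9 kcal/mol below that of path 2.

Do the transition states differ in where the charge sits? For the carbon end of the dipole, in rising order of the charge on C10 at the transition state: path 1, -0.16 e, and path 2, -0.14 e, about the same; path 3, -0.11 e. For the nitrogen end, in rising order of the charge on N8 at the transition state: path 1, -0.36 e, and path 2, -0.36 e, about the same; path 3, -0.33 e. On the alkene side, the calculation has C3 with a charge of -0.20 e at the transition state of path 3 and C6 with a charge of -0.18 e. The optimised structure of the next path has C2 with a charge of -0.30 e at the transition state of path 1 and C9 with a charge of -0.15 e. Its rival on the allyl double bond has C9 with a charge of -0.16 e at the transition state of path 2 and C2 with a charge of -0.27 e.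

What of the products? In rising order of the reaction energy in electronic energy between the separate, relaxed molecules of the two sides at ωB97M-V/def2-TZVP//B3LYP-D3(BJ)/def2-SVP in the gas phase: path 1, -72.1 kcal/mol; path 3, -70.6 kcal/mol, and path 2, -70.2 kcal/mol, about the same.

One question remains: how do the barriers read on the level used for the geometries? The calculation comes to a barrier of -3.9 kcal/mol in electronic energy above the separated molecules at B3LYP-D3(BJ)/def2-SVP in the gas phase on path 3. Beside it stands a barrier of -0.4 kcal/mol in electronic energy above the separated molecules at B3LYP-D3(BJ)/def2-SVP in the gas phase on path 1. The third figure is a barrier of 2.6 kcal/mol in electronic energy above the separated molecules at B3LYP-D3(BJ)/def2-SVP in the gas phase on path 2.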